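How far does the barrier of this step depend on the kind of calculation, and what can I allow for on a next step of the same sort?

Let us start from the drawing: `C[C:9](C[N:3](C)[CH:6]=O)=[CH2:5]>>C[C:9]1([CH2:5][CH:6]=O)C[N:3]1C`. The steps of one class all share one pattern of changing bonds between the same elements; in this step a carbon-carbon bond forms, a carbon-nitrogen bond forms, a carbon-nitrogen bond breaks and a carbon-carbon double bond becomes a single bond; the members are steps that start from one molecule, taken from two public data sets and computed anew. In the steps of one class the same bonds change and the same ones share an atom; the members have at most 10 non-hydrogen atoms.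

Look at what sits on the reacting atoms in the reactant, `[CH2:5]=[C:9](C)C[N:3](C)[CH:6]=O`. N3 is an amide nitrogen: it bears a methyl group, the formyl carbon C6, and a methylene that links it to the alkene. C6 carries one hydrogen and a doubly bonded oxygen. C9 is the inner alkene carbon, with a methyl group and that linking methylene on it, and C5 is the terminal methylene end of the same double bond. In this step N3-C6 breaks and C6-C5 forms; N3-C9 forms, and C9-C5 drops to a single bond. At the saddle point the reacting atoms N3, C6, C5 and C9 form a ring of four atoms. New in the product, `C[N:3]1C[C:9]1(C)[CH2:5][CH:6]=O`, is a three-membered ring of N3, C9 and the linking methylene, with a methyl group on N3. C9 bears a methyl group and C5, a methylene whose other neighbour, C6, is now an aldehyde carbon.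

Gas phase, electronic energies, barriers from the minimum at the reactant end of the path; the geometries come from B3LYP-D3(BJ)/def2-SVP. The barrier of this step: 68.6 kcal/mol at M06-2X/def2-TZVP; 67.5 kcal/mol at ωB97M-V/def2-TZVP; the move, -1.1 kcal/mol. That move has a median of -1.1 kcal/mol in its class (182 steps computed alike) and runs from -2.2 kcal/mol to -0.2 kcal/mol in eight of ten: this step lies inside that span. The barrier at ωB97M-V/def2-TZVP of a next step computed alike is estimated by its barrier at M06-2X/def2-TZVP with the class's median added, give or take 1.1 kcal/mol: the sum lay that near in eight of ten or more of the steps counted. This step's own barriers, 68.6 kcal/mol at M06-2X/def2-TZVP and 67.5 kcal/mol at ωB97M-V/def2-TZVP, differ by 1.1 kcal/mol; adding the median gives 67.5 kcal/mol and leaves 0.0 kcal/mol: within the allowance. This step belongs to the 182 steps counted.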